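`n1nn(cc1-c1ccc(Br)cc1)C[C@@H]1[C@]23[C@H](c4ccc(c(c14)C)O)CC[C@]([C:2](C3=O)=[CH2:1])(O)C2.F[C:7](F)F`

Take the bonds C1-C7 and C1-C2 in this reaction: `n1nn(cc1-c1ccc(Br)cc1)C[C@@H]1[C@]23[C@H](c4ccc(c(c14)C)O)CC[C@]([C:2](C3=O)=[CH2:1])(O)C2.F[C:7](F)F>>O=C1[C@]23C[C@]([C:2]1[CH2:1][C:7](F)(F)F)(CC[C@H]2c1c(c(c(O)cc1)C)[C@@H]3Cn1nnc(-c2ccc(Br)cc2)c1)O`. What do you have to make, and what do you have to break? You make one bond, C1-C7, between the methylene carbon C1 of the substrate and the radical carbon C7 of the trifluoromethyl radical. No bond breaks; C1-C2 drops to a single bond, and C2 is drawn as the radical carbon of the product.

The drawing shows an addition of a carbon radical to the methylene carbon of an alkene that bears a carbonyl group.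

What sits on the reacting atoms? C1 carries two hydrogens. C7 carries three fluorines. C2 is bonded to the carbonyl carbon and to a ring carbon that bears a hydroxyl group. That leaves you with three questions. How far apart are C1 and C7 at the transition state? How much has C1-C2 changed there? And how high is the barrier?

In the reactant you have C1-C2 of length 1.32 Å at the path's reactant end. Now the transition state: what do you find there? You find C1-C7 of length 2.56 Å in the transition state, beside C1-C2 of length 1.33 Å in the transition structure. And in the product? There you have C1-C7 measuring 1.52 Å at the product end of the path, beside a C1-C2 length of 1.48 Å in the path's last minimum.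

Now the energies. For these, gas-phase electronic energy is meant, measured from the complex of the two partners. Both geometries and energies were taken from a neural network potential, OrbMol v2. How high is the climb? The computation yields a barrier that comes to 1.8 kcal/mol. And where does the step come out? For this addition you have a -44.0 kcal/mol reaction energy between the minima at either end. Only one starting arrangement and conformer of the partners was followed. The potential imitates ωB97M-V in def2-TZVPD.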